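How high is the barrier of this step, and how far does that number differ from one level of theory to the next?

Let us take it slowly and begin with the drawing, looking at which groups sit on the reacting atoms: `Fc1c(F)c(F)c([C:5]#[N+:6][S-:4])c(F)c1F.CO[C:2]#[C:7]C>>CO[c:2]1[c:5](-c2c(F)c(F)c(F)c(F)c2F)[n:6][s:4][c:7]1C`. In the molecule on the far left, C5 carries a benzene ring with five fluorine atoms on it. C5 is joined by a triple bond to N6, which has a formal positive charge, and N6 holds S4, which has a formal negative charge. In the partner, C2 carries a methoxy group and C7 carries a methyl group, and these two carbons share a triple bond.

Now compare that with the right-hand side, where C2, C5, N6, S4 and C7 stand in a five-membered ring. Two bonds form, C5-C2 and S4-C7. The methoxy carbon therefore ends up beside the carbon with the fluorinated ring, and the methyl carbon ends up beside sulfur. The step drawn here, read from left to right, is a 1,3-dipolar cycloaddition of a nitrile sulfide to an alkyne.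

The saddle point and the minima on both sides were optimised at B3LYP-D3(BJ)/def2-SVP. Every other level you will meet here is a single point on those geometries. That leaves three questions. How high is the barrier on the optimised structures? What does each single point give for it? And how far does each single point lie from the first number?

From here on, energies are given in electronic energy at B3LYP-D3(BJ)/def2-SVP in the gas phase, unless something else is named, and a barrier is counted from the separated molecules. For the optimised structures, the calculation gives a 7.5 kcal/mol barrier in electronic energy above the separated molecules at B3LYP-D3(BJ)/def2-SVP in the gas phase.

Now keep the structures and go through the single points one functional at a time. The first of them comes out with a 15.9 kcal/mol barrier in electronic energy above the separated molecules at B3LYP/6-31G(d)//B3LYP-D3(BJ)/def2-SVP in the gas phase. Next in line stands a 7.6 kcal/mol barrier in electronic energy above the separated molecules at PBE0-D3(BJ)/def2-SVP//B3LYP-D3(BJ)/def2-SVP in the gas phase. The third single point carries a 14.5 kcal/mol barrier in electronic energy above the separated molecules at ωB97X-D/def2-TZVP//B3LYP-D3(BJ)/def2-SVP in the gas phase.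

Now the reaction energies, which compare the two separate reactants with the separate product. The optimised structures yield a reaction energy of -84.0 kcal/mol in electronic energy between the separate, relaxed molecules of the two sides at B3LYP-D3(BJ)/def2-SVP in the gas phase. In the order used for the barriers, the single points begin with a reaction energy of -76.1 kcal/mol in electronic energy between the separate, relaxed molecules of the two sides at B3LYP/6-31G(d)//B3LYP-D3(BJ)/def2-SVP in the gas phase. Then comes a reaction energy of -93.8 kcal/mol in electronic energy between the separate, relaxed molecules of the two sides at PBE0-D3(BJ)/def2-SVP//B3LYP-D3(BJ)/def2-SVP in the gas phase. The third entry is a reaction energy of -89.6 kcal/mol in electronic energy between the separate, relaxed molecules of the two sides at ωB97X-D/def2-TZVP//B3LYP-D3(BJ)/def2-SVP in the gas phase.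

That brings us to your second question, and we can now set each single-point barrier beside the barrier of the optimised structures, keeping the same order. For the first single point, in electronic energy in the gas phase, the change from B3LYP-D3(BJ)/def2-SVP to B3LYP/6-31G(d)//B3LYP-D3(BJ)/def2-SVP raises the barrier, counted from the separated molecules, by 8.4 kcal/mol. For the second, in electronic energy in the gas phase, the change from B3LYP-D3(BJ)/def2-SVP to PBE0-D3(BJ)/def2-SVP//B3LYP-D3(BJ)/def2-SVP moves the barrier, counted from the separated molecules, by 0.1 kcal/mol, which counts as about the same. For the third, in electronic energy in the gas phase, the change from B3LYP-D3(BJ)/def2-SVP to ωB97X-D/def2-TZVP//B3LYP-D3(BJ)/def2-SVP raises the barrier, counted from the separated molecules, by 7.0 kcal/mol.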